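Groups first, straight off the drawing: `COC(=O)[C:9]#[N+:2][S-:5].CC(C)(C)C(=O)[CH:7]=[CH2:1]>>COC(=O)[C:9]1=[N:2][S:5][C@H:7](C(=O)C(C)(C)C)[CH2:1]1`. On the left, C9 carries a methyl ester group, C7 carries the carbonyl of a tert-butyl ketone, and C1 carries two hydrogens and no group at all.

As drawn, from left to right, this step is a 1,3-dipolar cycloaddition of a nitrile sulfide to an alkene.

Left partner, `COC(=O)[C:9]#[N+:2][S-:5]`: the nitrile sulfide is the chain C9, N2, S5, with a triple bond from C9 to N2, a formal plus on N2 and a formal minus on S5. Note to self: the ester is attached to C9 through its carbonyl carbon, and its methyl stands on the singly bonded oxygen. The alkene `[CH2:1]=[CH:7]C(=O)C(C)(C)C` is tert-butyl vinyl ketone, with C7 and C1 joined by the double bond and one hydrogen on C7. The product `COC(=O)[C:9]1=[N:2][S:5][C@H:7](C(=O)C(C)(C)C)[CH2:1]1` is one neutral molecule, a dihydroisothiazole. Its ring has five members: three carbons, one nitrogen and one sulfur. Two bonds form: C9-C1 joins the ester-bearing carbon to the methylene end, and S5-C7 joins the sulfur to the ketone-bearing carbon. C1-C7 drops to a single bond. C9-N2 is drawn triple on the left and double on the right. The formal charges on N2 and S5 are gone on the right. C7 ends up with four different neighbours, namely S5, C1, the ketone carbonyl carbon and its hydrogen, and the product is drawn with a defined configuration there.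

A reaction energy is the difference between the separate, relaxed molecules of the two sides; the geometries come from B3LYP-D3(BJ)/def2-SVP and stay the same at both levels; electronic energies in the gas phase are used throughout. From B3LYP/def2-SVP to B3LYP-D3(BJ)/def2-SVP this step's reaction energy goes from -40.6 kcal/mol to -49.7 kcal/mol, a shift of -9.1 kcal/mol. In this class, with 792 steps counted, the shift has its median at -10.1 kcal/mol; -11.9 kcal/mol to -8.1 kcal/mol holds eight of ten; this step, one of those counted, lies inside that span. With a further step of this class in hand, take 10.1 kcal/mol off the value at B3LYP/def2-SVP, and the result estimates that step's reaction energy at B3LYP-D3(BJ)/def2-SVP, allowing 2.0 kcal/mol, that span's farthest reach from its median; it is the shift's spread that the margin measures: how near either level comes to the true value is another matter. This step by the rule: -40.6 kcal/mol less 10.1 kcal/mol comes to -50.7 kcal/mol; the value computed at B3LYP-D3(BJ)/def2-SVP is -49.7 kcal/mol, a gap of 1.0 kcal/mol, inside the margin. On the same geometries the more reliable ωB97M-V/def2-TZVP gives this step a reaction energy of -58.8 kcal/mol.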